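Nothing here is taken on trust, so begin with what the drawing itself allows. The reaction is `Clc1ccc([N:5]=[N+:3]=[N-:1])cc1.C[C:9](C=O)=[CH2:4]>>C[C@:9]1(C=O)[N:5](c2ccc(Cl)cc2)[N:3]=[N:1][CH2:4]1`. In `[N-:1]=[N+:3]=[N:5]c1ccc(Cl)cc1` the chain N5, N3, N1 hangs on a benzene ring: N5 carries that ring, with chlorine at the position para to N5, N3 carries the formal positive charge, and N1, the terminal nitrogen, carries the formal negative charge and no substituent. In `[CH2:4]=[C:9](C)C=O` the double bond C9-C4 has two unlike ends. C9 bears a methyl group and a formyl group; C4 is a methylene end with two hydrogens and nothing else. As drawn, from left to right, this step is a 1,3-dipolar cycloaddition of an azide to an alkene.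

The product `C[C@@:9]1(C=O)[CH2:4][N:1]=[N:3][N:5]1c1ccc(Cl)cc1` shows what has to happen. Two bonds form: N5-C9 joins the ring-bearing nitrogen to the carbon with the methyl and formyl groups, and N1-C4 joins the terminal nitrogen to the methylene end. N5, N3, N1, C4 and C9 then make a ring of five atoms, in which N5-N3 drops to a single bond and C9-C4 drops to a single bond, while C9 keeps its methyl and formyl groups.

Before any figure is believed, its terms need stating. The level is B3LYP-D3(BJ)/def2-SVP in the gas phase, the energies are given in electronic energy and a barrier is counted from the complex of the two partners, unless something else is named. By bond order is meant the Wiberg bond order in the IAO basis.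

Now follow the atoms along the path. How far apart do N5 and C9 stand, and N1 and C4, at a point on the climb? Once 24% of the stretch of the path in which the bonds change lies behind, the electronic energy at B3LYP-D3(BJ)/def2-SVP in the gas phase has come to 16.2 kcal/mol above the complex of the two partners; N5-C9 measures 2.40 Å (bond order 0.12), N1-C4 measures 2.24 Å (0.20). Where, then, is the top of that climb? The transition state lies at 43% of the stretch of the path in which the bonds change. How high is that transition state? The calculation gives a barrier that comes to 19.6 kcal/mol in electronic energy above the complex of the two partners at B3LYP-D3(BJ)/def2-SVP in the gas phase. Beside it stands a barrier that comes to 24.8 kcal/mol in electronic energy above the complex of the two partners at ωB97M-V/def2-TZVP//B3LYP-D3(BJ)/def2-SVP in the gas phase.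

And at a point beyond the top, how do N5-C9 and N1-C4 stand? Once 49% of the stretch of the path in which the bonds change lies behind, the electronic energy at B3LYP-D3(BJ)/def2-SVP in the gas phase has come to 19.2 kcal/mol above the complex of the two partners; N5-C9 measures 2.20 Å (bond order 0.31), N1-C4 measures 1.88 Å (0.57). The path goes on beyond the point at 49% of that stretch: the energy there is still 34.3 kcal/mol above the minimum at the product end of the path. The whole step carries a -15.1 kcal/mol reaction energy in electronic energy between the minima at the two ends of the path at B3LYP-D3(BJ)/def2-SVP in the gas phase.

Do N5-C9 and N1-C4 change together, or one after the other? Along the path N5-C9 lags behind N1-C4. Where does each of them reach the middle of its change? N1-C4 reaches half of its change at 45% of the stretch of the path in which the bonds change, and N5-C9 reaches half of its change at 64% of that stretch. Which of them stood further along at the transition state? At the transition state, N1-C4 is further along than N5-C9. And how far had the two forming bonds come there? At the transition state the two forming bonds stand, on average, at 37% of their change in bond order; under 40% counts as early and over 60% as late, so it is early; the per cent of the stretch measures something else, the place on the way.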